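The forecaster had the structures, the bonds that change, the level and the medium before it, and it had no number from the calculation. The step as drawn is `s1c(/[C:3](=[CH:4]\c2ccc(C)cc2C)[O:5][CH2:7][CH:8]=[CH2:6])c(S(Nc2c(C)c(no2)C)(=O)=O)cc1>>c1c(C)cc(c([C@H:4]([C:3](=[O:5])c2sccc2S(=O)(=O)Nc2onc(C)c2C)[CH2:6][CH:8]=[CH2:7])c1)C`. What happens here is a Claisen shift of an allyl enol ether.

What changes in the drawing? C6-C4 forms and C7-O5 breaks. C3-C4 becomes single and O5-C3 becomes a double bond. C8-C7 becomes double and C6-C8 becomes a single bond. C3 carries the thiophene ring, and C4 carries the dimethylphenyl ring.

How high should the barrier be? The forecaster reasoned from the barrier of the parent reaction. The forecaster reasoned that the thienyl group on C3 should lower the barrier because it could conjugate with the emerging carbonyl-like centre. The forecaster thought that the aryl group on C4 would stabilise the enol-like fragment as bond breaking ran ahead. That aryl group should also give up some styrene-type conjugation as C4 pyramidalised, and its ortho methyl group should press against the incoming C6 terminus. The forecaster thought the remote sulfonamide group might lose some intramolecular contacts at the saddle point. The forecaster concluded that the net effect would be a lowering from the parent.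

How long should the two bonds be at the transition state? The forecaster judged that the substituents on the vinyl fragment would favour a looser arrangement, with C7-O5 stretched. It reasoned that C6-C4 would stay long because the aryl-bearing C4 would resist close approach.

Now for the calculation. The neural network potential OrbMol v2 yielded both geometries and energies. The zero is the path's first minimum, with gas-phase electronic energy.

How high is the barrier? The step carries a -18.2 kcal/mol reaction energy between the path's two minima. The climb comes out as a 30.1 kcal/mol barrier. The blind forecast of 26.0 kcal/mol for the barrier ended up 4.1 kcal/mol too low. The path was traced from a single starting conformer.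

Next come the bonds at the saddle point. GFN2-xTB supplied the Wiberg bond orders. The two bonds that form and break show a bond order of 0.30 for C6-C4 in the transition structure and a bond order of 0.41 for C7-O5. The enol ether part shows a bond order of 1.39 for C3-C4 and a bond order of 1.36 for O5-C3. The allyl part shows a bond order of 1.39 for C8-C7 and a bond order of 1.54 for C6-C8.

What of the breaking bond? The reactant has a C7-O5 length of 1.43 Å at the reactant end, and the saddle point has C7-O5 measuring 1.95 Å in the transition structure. The forecast of 2.05 Å for C7-O5 proved 0.10 Å too long.

And the forming bond? The product has C6-C4 of length 1.54 Å at the product end of the path, and the saddle point has a C6-C4 separation of 2.26 Å in the transition structure. The guess of 2.40 Å for C6-C4 turned out 0.14 Å too long. The potential was trained to match ωB97M-V/def2-TZVPD. The energy of the saddle point was lowered by three tenths of a kcal/mol, to agree with DFT on like steps. The drawing leaves out a hydrogen bond from a hydrogen on nitrogen to O5, present at the transition state and at the end.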